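`C1CC1[C:5]#[N+:9][O-:7].C[C:3]#[CH:4]>>C[c:3]1[o:7][n:9][c:5](C2CC2)[cH:4]1`

`C1CC1[C:5]#[N+:9][O-:7].CO[C:3]#[CH:4]>>CO[c:3]1[o:7][n:9][c:5](C2CC2)[cH:4]1`

Each of the two reactions drawn here, read from left to right, is a 1,3-dipolar cycloaddition of a nitrile oxide to an alkyne.

The methyl member and the methoxy member share one partner, the nitrile oxide `[O-:7][N+:9]#[C:5]C1CC1`. In this molecule a cyclopropyl group stands on C5, C5 is triply bonded to N9, and N9, with a formal positive charge, carries O7, with a formal negative charge. The other partner in each case is a terminal alkyne, `[CH:4]#[C:3]C` in the methyl member and `[CH:4]#[C:3]OC` in the methoxy member, with a hydrogen on C4 and a substituent on C3. In both members two bonds form, C5-C4 and O7-C3, and the drawing shows no connection between atoms breaking. C5-N9, C4-C3 and N9-O7 remain as bonds of the new ring, which contains C3, C4, C5, N9 and O7. The one group that is changed is the substituent on C3: a methyl group in the methyl member, and a methoxy group, attached through its oxygen, in the methoxy member. C3 is a reacting atom and one end of the new bond O7-C3, and the group sits directly on it. The products are the isoxazoles `C[c:3]1[cH:4][c:5](C2CC2)[n:9][o:7]1` and `CO[c:3]1[cH:4][c:5](C2CC2)[n:9][o:7]1`, each with the cyclopropyl group on C5 and a hydrogen on C4.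

The geometries come from B3LYP-D3(BJ)/def2-SVP for both levels; a barrier means, for both members, the height above the separated molecules; two barriers that lie 1.0 kcal/mol or less apart count as too close to call; electronic energy and the gas phase apply to every barrier here. The methyl member's barrier stands at 16.8 kcal/mol and the methoxy member's at 15.0 kcal/mol at M06-2X/def2-TZVP; the gap is 1.8 kcal/mol, and the lower barrier is the methoxy member's. At ωB97M-V/def2-TZVP the barrier is 14.0 kcal/mol for the methyl member and 12.4 kcal/mol for the methoxy member: the methoxy member has the lower barrier, by 1.6 kcal/mol. The methyl member's barrier moves by -2.8 kcal/mol from M06-2X/def2-TZVP to ωB97M-V/def2-TZVP, the methoxy member's by -2.6 kcal/mol; the gap, the methoxy member's barrier less the methyl member's, goes from -1.8 kcal/mol to -1.6 kcal/mol: a move of 0.2 kcal/mol. Over 101 counted pairs, made of 82 reactions of this class, the median size of a barrier's move is 3.0 kcal/mol, that of a gap's move 0.1 kcal/mol; 0.5 kcal/mol or less is the move of eight gaps in ten; where the gap is called at M06-2X/def2-TZVP, in 44 pairs, the order holds at ωB97M-V/def2-TZVP in 41, turns in none and is too close to call in 3; this pair is among those counted. With a further pair of the class in view, the gap at M06-2X/def2-TZVP stands for the gap at ωB97M-V/def2-TZVP, give or take 0.5 kcal/mol in eight cases of ten; the barriers themselves move at least twice as far: 3.0 kcal/mol in the median against 0.1 kcal/mol; these numbers leave aside how near either level comes to the truth. For this pair the gap's move is 0.2 kcal/mol: within the 0.5 kcal/mol that covers eight cases of ten; the order of the two holds, with the methoxy member the lower at M06-2X/def2-TZVP as at ωB97M-V/def2-TZVP.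

How often such an estimate holds was counted on some computed cases of the class; for further cases it may hold less often.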